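Start with the drawing: `N[CH:7]1[C:8](=O)[CH2:9][CH2:6]1>>N[CH:7]=[CH2:6].O=[C:8]=[CH2:9]`. What sits on the reacting atoms? You find an amino group and one hydrogen on C7, the carbonyl oxygen on its neighbour C8, and two hydrogens each on C9 and C6. A class here gathers steps in which the same bonds change; in this step two carbon-carbon bonds break and two carbon-carbon single bonds become double bonds; its fellow members are steps that start from one molecule, from two public data sets, recomputed here. In the steps of one class the same bonds change and the same ones share an atom; the members have at most 10 non-hydrogen atoms.

What is the reactant, then? It is a cyclobutanone, a ring of four carbons with one ketone group, and it carries the amino group on the ring carbon next to the carbonyl carbon. Follow the ring and you meet C7, C8, C9 and C6, with C6 bonded back to C7. Which bonds are lost? C7-C8 breaks, the link between the amino-bearing carbon and the carbonyl carbon. C9-C6 breaks as well, the link between the two methylene carbons. What happens to the other two ring bonds? C7-C6 rises to a double bond, and C9-C8 rises to a double bond. What do you have at the end? The ring is gone and one molecule has become two, both neutral, as the reactant is. One is vinylamine, `[CH2:6]=[CH:7]N`, whose new double bond joins C7, bearing the amino group, to the methylene end C6. The other is ketene, `[CH2:9]=[C:8]=O`, where C8 now bears its oxygen and a new double bond to C9. And the transition state? At the saddle point, C7, C8, C9 and C6 form a ring of four atoms.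

The two barriers told here count from the minimum at the reactant end of the path; in this class one molecule passes through the saddle point; all at B3LYP-D3(BJ)/def2-SVP, geometries and harmonic frequencies too, as an ideal gas at 298.15 K and 1 atm. To reach a free energy of activation the electronic barrier is corrected for zero-point energy, for thermal enthalpy and, through minus the temperature times its change, for entropy. This step's barrier: 50.0 kcal/mol in electronic energy, 47.6 kcal/mol in free energy; the correction is -2.4 kcal/mol. Taken alone the entropy term amounts to -0.3 kcal/mol; with one molecule, translation is kept and rotation nearly so, and what changes is vibration. 63 steps of the class are counted: their median correction is -3.3 kcal/mol, and four of five run from -5.0 kcal/mol to -1.7 kcal/mol; this step's correction lies inside that range. On a further step of the class take 3.3 kcal/mol off the electronic barrier and keep a margin of 1.7 kcal/mol: that held in at least four of five counted steps. What the median correction gives here, 46.7 kcal/mol, misses the computed 47.6 kcal/mol by 0.9 kcal/mol: inside the margin.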